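Notes for later: two reactions with one group swapped. The fluoro member: `O=[C:8]1[CH2:3][CH2:7][C@@H:6]1F>>O=[C:8]=[CH2:3].F[CH:6]=[CH2:7]`. The dimethylcarbamoyl member: `CN(C)C(=O)[C@@H:6]1[CH2:7][CH2:3][C:8]1=O>>CN(C)C(=O)[CH:6]=[CH2:7].O=[C:8]=[CH2:3]`. The two reactions shown share their class: either one, taken from left to right as drawn, is a [2+2] cycloreversion of a cyclobutanone to a ketene and an alkene.

Same in both: the four ring atoms, their labels, and the ketene on the right. Left-hand side of each member: one molecule, a four-membered carbon ring with a ketone oxygen. In ring order the atoms are C8, C3, C7, C6, and the oxygen sits on C8. Right-hand side of each member: two molecules, the ketene, built from C8, C3 and that oxygen, and an alkene, built from C6 and C7. Two ring bonds are gone on the right: C3-C7 and C6-C8 break. The ring's other two bonds are single on the left and double on the right: C3-C8 rises to a double bond, and C7-C6 rises to a double bond.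

The group that changes is the substituent on C6: a fluorine atom in the fluoro member, a dimethylcarbamoyl group in the dimethylcarbamoyl member, bonded to C6 through its carbonyl carbon. On the left-hand side it stands directly on C6, a ring atom whose bonds change, next to C8 and C7. On the right-hand side it stands on C6 again, now an alkene carbon at one end of the C7-C6 double bond, and the ketene carries none of it.

Both reaction energies are defined alike: the difference between the separate, relaxed molecules of the two sides, with the left-hand side subtracted; neither the level nor the medium changes: each number is a reaction energy at B3LYP-D3(BJ)/def2-SVP in the gas phase; two reaction energies within 1.0 kcal/mol of each other are too close to call; otherwise the more negative one is named as the lower; neither kind of energy has structures of its own: structures and harmonic frequencies are those of B3LYP-D3(BJ)/def2-SVP; the conditions behind a free energy are an ideal gas at 1 atm for each molecule, and 298.15 K; two product molecules have more free motion than the one reactant had, and only the free energy counts that gain of entropy. For the reaction energy in electronic energy the calculation returns 23.5 kcal/mol for the fluoro member and 30.5 kcal/mol for the dimethylcarbamoyl member, so that the fluoro member lies 7.0 kcal/mol lower. The reaction energies in free energy are 7.0 kcal/mol (the fluoro member) and 13.2 kcal/mol (the dimethylcarbamoyl member): the fluoro member is lower in reaction energy by 6.2 kcal/mol. Run the dimethylcarbamoyl member's reaction forwards and the fluoro member's backwards, on paper: the energy of that exchange is the dimethylcarbamoyl member's reaction energy less the fluoro member's. As the kind of energy changes, the fluoro member's reaction energy shifts by -16.5 kcal/mol, the dimethylcarbamoyl member's by -17.3 kcal/mol; that takes the difference from +7.0 kcal/mol to +6.2 kcal/mol: a change of 0.8 kcal/mol. For 49 counted pairs from 48 reactions of the class, 0.4 kcal/mol is the median size of a difference's change, 16.2 kcal/mol that of a reaction energy's shift; in eight pairs out of ten the change is 0.7 kcal/mol or less; for the 38 pairs that can be ranked in electronic energy, the ranking in free energy is the same in 38, reversed in none and too close to call in none; this pair is one of the pairs counted for the class. If a further pair from the class is to be judged, estimate the difference in free energy by the one in electronic energy; eight times out of ten the two lie within 0.7 kcal/mol; the lower member stays the lower in 38 of 38 pairs that can be ranked; one reaction energy alone shifts by 16.2 kcal/mol in the median, at least double the 0.4 kcal/mol of a difference; whether the harmonic treatment is right in itself, these counts do not say. This pair: a change of 0.8 kcal/mol in the difference, outside the 0.7 kcal/mol that covers eight pairs in ten; and the fluoro member keeps the lower reaction energy from electronic energy to free energy.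

How often such an estimate holds was counted on some computed cases of the class; for further cases it may hold less often.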